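`[F:5][C:2][F:6].CC(C)(F)[C:4]#[CH:7]>>CC(C)(F)[C:4]1=[CH:7][C@@:2]1([F:5])[F:6]`

`[F:5][C:2][F:6].CC(C)(c1cccc(F)c1)[C:4]#[CH:7]>>CC(C)(c1cccc(F)c1)[C:4]1=[CH:7][C@@:2]1([F:5])[F:6]`

As drawn, from left to right, either reaction is an addition of a singlet carbene to an alkyne (a cyclopropene forms).

The fluoro member and the 3-fluorophenyl member share the same carbene, difluorocarbene, in which C2 carries F5 and F6 and no further atom. They also share the reacting end of the alkyne: C7 is the terminal carbon and carries hydrogen, and C4 is the internal carbon, attached to a quaternary carbon that also carries two methyl groups. In both reactions two bonds form, C2-C7 and C2-C4, and C2 ends up bonded to both alkyne carbons. No bond breaks as drawn. C7-C4 is a triple bond in the alkyne and a double bond in the product. Each product contains a three-membered ring. Its ring atoms are C2, C4 and C7.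

The one group that is changed is the fourth substituent on the quaternary carbon. In the fluoro member it is a fluorine atom, bonded directly to that carbon. In the 3-fluorophenyl member it is a benzene ring attached through one ring carbon, with a fluorine atom meta to the attachment. The group stands on an atom that forms no new bond, and that atom is next to C4, where a new bond forms. The product of the fluoro member is a difluorocyclopropene whose C4 carries the carbon bearing fluorine and two methyl groups. The product of the 3-fluorophenyl member has the same ring, and its C4 carries the carbon bearing the 3-fluorophenyl group and two methyl groups.

Each structure is the one optimised at B3LYP-D3(BJ)/def2-SVP, whatever the level of its energy; every barrier below is an electronic energy in the gas phase; both members' barriers are counted from the separated molecules; no lower barrier is named where the two lie within 1.0 kcal/mol. At B3LYP/def2-SVP one finds a barrier of 8.6 kcal/mol for the fluoro member and of 10.1 kcal/mol for the 3-fluorophenyl member, a gap of 1.5 kcal/mol with the fluoro member as the lower. The barriers at B3LYP-D3(BJ)/def2-SVP are 4.8 kcal/mol for the fluoro member and 5.7 kcal/mol for the 3-fluorophenyl member; the gap, 0.9 kcal/mol, is too close to call. Set against B3LYP/def2-SVP, B3LYP-D3(BJ)/def2-SVP moves the fluoro member's barrier by -3.8 kcal/mol and the 3-fluorophenyl member's by -4.4 kcal/mol; the 3-fluorophenyl member's barrier less the fluoro member's makes a gap of +1.5 kcal/mol before the change and of +0.9 kcal/mol after, a move of 0.6 kcal/mol. Over 44 counted pairs, made of 32 reactions of this class, the same change of level moves a barrier by 4.4 kcal/mol in the median and a pair's gap by 0.5 kcal/mol, sizes without sign; eight of ten gaps move by 0.8 kcal/mol or less; of the 12 pairs whose gap is called at B3LYP/def2-SVP, the order at B3LYP-D3(BJ)/def2-SVP is the same in 10, the reverse in none and too close to call in 2; this pair is among those counted. When a further pair of the class is taken up, the gap at B3LYP/def2-SVP stands for the gap at B3LYP-D3(BJ)/def2-SVP, give or take 0.8 kcal/mol in eight cases of ten; a barrier by itself moves by 4.4 kcal/mol in the median, at least twice as far as a gap (0.5 kcal/mol); these numbers are on the change of level alone, not on how true either level is. Worked on this pair: a move of 0.6 kcal/mol, within the allowance of 0.8 kcal/mol; the fluoro member has the lower barrier at B3LYP/def2-SVP; at B3LYP-D3(BJ)/def2-SVP the two are too close to call.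

How often such an estimate holds was counted on some computed cases of the class; for further cases it may hold less often.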